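Look at the reaction as drawn: `[CH:1]#[N+:5][CH2-:3].C1CC[C:9](C2CC2)=[CH:2]C1>>C1CC[C@:9]2(C3CC3)[CH:1]=[N:5][CH2:3][C@@H:2]2C1`. What sits on the reacting atoms? In the open chain, C1 carries one hydrogen, N5 bears the formal positive charge, and C3 is a methylene end with the formal negative charge. In the other molecule, C9 carries the cyclopropyl group, C2 carries one hydrogen, and the double bond C9-C2 lies in a six-membered ring.

What must change? You can read it off the two sides: C1-C9 forms, C3-C2 forms, C1-N5 drops from a triple to a double bond, and C9-C2 drops to a single bond, so a five-membered ring closes onto the six-membered one. The step drawn here, read from left to right, is a 1,3-dipolar cycloaddition of a nitrile ylide to an alkene.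

Two questions are open now. How high is the saddle point between these two sides? And how far does that number differ from one level to another? Before you answer either, you need the ground rules. Here the level is B3LYP-D3(BJ)/def2-SVP in the gas phase, energies are told in electronic energy and a barrier is measured from the separated molecules, save where something else is named. This is the level that optimised the saddle point and the minima on both sides, and each other level is a single point on those structures.

Take the shifts before the barriers, beginning with the dispersion term: at B3LYP-D3(BJ)/def2-SVP, in electronic energy, the D3(BJ) dispersion term lowers the barrier, counted from the separated molecules, by 8.9 kcal/mol. What about the next level in turn? Going from B3LYP-D3(BJ)/def2-SVP to M06-2X/6-311+G(d,p)//B3LYP-D3(BJ)/def2-SVP, in electronic energy in the gas phase, raises the barrier, counted from the separated molecules, by 1.8 kcal/mol. And the one after it? Going from B3LYP-D3(BJ)/def2-SVP to PBE0-D3(BJ)/def2-SVP//B3LYP-D3(BJ)/def2-SVP, in electronic energy in the gas phase, moves the barrier, counted from the separated molecules, by 0.8 kcal/mol: the two values count as about the same. Two levels remain, and you can take them as a pair: going from B3LYP-D3(BJ)/def2-SVP to ωB97M-V/def2-TZVP//B3LYP-D3(BJ)/def2-SVP, in electronic energy in the gas phase, raises the barrier, counted from the separated molecules, by 2.9 kcal/mol, and going from B3LYP-D3(BJ)/def2-SVP to ωB97X-D/def2-TZVP//B3LYP-D3(BJ)/def2-SVP, in electronic energy in the gas phase, raises the barrier, counted from the separated molecules, by 4.6 kcal/mol.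

Now you can return to the first question: how high is the saddle point at each level? Keeping the structures of the saddle point and of the minima on both sides as B3LYP-D3(BJ)/def2-SVP gave them, the barrier in electronic energy above the separated molecules in the gas phase is 9.2 kcal/mol at B3LYP-D3(BJ)/def2-SVP, 18.1 kcal/mol at B3LYP/def2-SVP, 11.0 kcal/mol at M06-2X/6-311+G(d,p), 8.4 kcal/mol at PBE0-D3(BJ)/def2-SVP, 12.1 kcal/mol at ωB97M-V/def2-TZVP and 13.8 kcal/mol at ωB97X-D/def2-TZVP.

What lies between the two ends of the step, the separate molecules on the left and the product on the right? For the level of the geometry, the calculation has a reaction energy of -66.1 kcal/mol at B3LYP-D3(BJ)/def2-SVP in the gas phase, in electronic energy, between the separate, relaxed molecules of the two sides. Beside it stands a reaction energy of -56.9 kcal/mol at B3LYP/def2-SVP//B3LYP-D3(BJ)/def2-SVP in the gas phase, in electronic energy, between the separate, relaxed molecules of the two sides. The next pair is a reaction energy of -71.9 kcal/mol at M06-2X/6-311+G(d,p)//B3LYP-D3(BJ)/def2-SVP in the gas phase, in electronic energy, between the separate, relaxed molecules of the two sides and a reaction energy of -75.9 kcal/mol at PBE0-D3(BJ)/def2-SVP//B3LYP-D3(BJ)/def2-SVP in the gas phase, in electronic energy, between the separate, relaxed molecules of the two sides. Closing the row are a reaction energy of -72.8 kcal/mol at ωB97M-V/def2-TZVP//B3LYP-D3(BJ)/def2-SVP in the gas phase, in electronic energy, between the separate, relaxed molecules of the two sides and a reaction energy of -71.2 kcal/mol at ωB97X-D/def2-TZVP//B3LYP-D3(BJ)/def2-SVP in the gas phase, in electronic energy, between the separate, relaxed molecules of the two sides.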